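`O=C1CC[N+:9](=[CH2:2])[N-:7]1.C1CC1[C:4]#[CH:5]`

Two bonds have to form, C2-C4 and N7-C5, and none has to break, in `O=C1CC[N+:9](=[CH2:2])[N-:7]1.C1CC1[C:4]#[CH:5]>>O=C1CC[N:9]2[CH2:2][C:4](C3CC3)=[CH:5][N:7]12`. As drawn, from left to right, this step is a 1,3-dipolar cycloaddition of an azomethine imine to an alkyne.

What is the molecule that carries N7? It is a five-membered ring of N7, N9, a carbonyl carbon and two methylene carbons. N9 has the formal positive charge and a double bond to C2, a methylene carbon outside the ring. N7, bonded to N9 and to the carbonyl carbon, has the formal negative charge.

What is its partner? It is a terminal alkyne with a triple bond between C4 and C5. C4 bears a cyclopropyl group, and C5 bears one hydrogen.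

Which other bonds change between the two sides as drawn? C2-N9 drops to a single bond, and C4-C5 drops to a double bond. Both formal charges are gone from the product.

What is new in the product? It holds a new five-membered ring of N9, C2, C4, C5 and N7, fused to the old ring through both nitrogens. In it C2 is a methylene carbon bonded to N9 and C4, C4 bears the cyclopropyl group, and C5 bears one hydrogen and N7.

In this class two molecules meet at the saddle point; level, geometries and harmonic frequencies: B3LYP-D3(BJ)/def2-SVP; ideal gases, 298.15 K, 1 atm each; barriers count from the separated molecules. From electronic to Gibbs free energy a barrier adds three changes: zero-point energy, thermal enthalpy, and entropy times minus the temperature. +13.5 kcal/mol: that is the correction of this step, whose barrier is 7.4 kcal/mol in electronic energy and 20.9 kcal/mol in free energy. +12.7 kcal/mol is the entropy term by itself: where two molecules moved and turned freely, one unit does so at the saddle point, and the rest has become vibration. +13.9 kcal/mol is the median correction over 392 of the class's steps, and +12.7 kcal/mol to +15.4 kcal/mol holds four in five of them; the step told here lies inside that range. The class's lesson for a further step: electronic barrier plus 13.9 kcal/mol for the barrier in free energy; a margin of 1.5 kcal/mol covered at least four in five counted steps. Tried on this step: 7.4 kcal/mol and 13.9 kcal/mol add up to 21.3 kcal/mol; the calculation gives 20.9 kcal/mol: 0.4 kcal/mol off, inside the margin.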